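The groups at the reacting atoms can be read directly from the reaction as drawn, `CC(=O)Oc1cccc([C:3]#[N+:4][S-:5])c1.Cl[C:7]#[CH:9]>>CC(=O)Oc1cccc(-[c:3]2[n:4][s:5][c:7](Cl)[cH:9]2)c1`. The step drawn here, read from left to right, is a 1,3-dipolar cycloaddition of a nitrile sulfide to an alkyne. The nitrile sulfide `CC(=O)Oc1cccc([C:3]#[N+:4][S-:5])c1` contains a chain of three atoms, C3, N4 and S5, attached through C3 to a benzene ring. C3 is joined to N4 by a triple bond, N4 carries a formal positive charge, and S5, the end of the chain, carries a formal negative charge and has no further substituent. C3 bears no hydrogen: its two neighbours are N4 and the ring carbon. The benzene ring also bears an acetate ester group, attached through its oxygen atom, in a meta relation to the carbon that holds C3. This ester group is the same on both sides of the reaction. The alkyne `[CH:9]#[C:7]Cl` is chloroacetylene: C7 and C9 are joined by a triple bond, C7 bears the chlorine atom and C9 bears the hydrogen atom. Two bonds form between the reactants. C3-C9 joins the aryl-bearing carbon of the nitrile sulfide to the hydrogen-bearing carbon of the alkyne, and S5-C7 joins the sulfur atom to the chlorine-bearing carbon. N4 takes part in neither new bond. C3-N4 and C9-C7 are each drawn as triple bonds in the reactants, and each is a ring bond in the product. The product `CC(=O)Oc1cccc(-[c:3]2[cH:9][c:7](Cl)[s:5][n:4]2)c1` is an isothiazole, with a new five-membered ring made up of S5, N4, C3, C9 and C7 and no formal charges as drawn; in this ring C3 bears the aryl group, C9 the hydrogen atom and C7 the chlorine atom. Barriers from the separated molecules, in electronic energy, in the gas phase, on geometries optimised at B3LYP-D3(BJ)/def2-SVP. This step's barrier is 14.5 kcal/mol at B3LYP/def2-SVP and 7.5 kcal/mol at B3LYP-D3(BJ)/def2-SVP: it moves by -7.0 kcal/mol. Its class, 298 steps computed alike, has a median of -8.1 kcal/mol for that change, with eight of ten from -10.0 kcal/mol to -6.1 kcal/mol: this step lies inside that span. A next step of this class computed alike: its barrier at B3LYP/def2-SVP plus the class's median, give or take 2.0 kcal/mol, is what to expect at B3LYP-D3(BJ)/def2-SVP: it held in eight of ten or more of these steps. For this step too the sum came within the allowance: 6.4 kcal/mol, 1.1 kcal/mol from its barrier at B3LYP-D3(BJ)/def2-SVP.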